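How high is the barrier of this step, when one and the same saddle point seems to be quoted with so many different numbers?

Let us begin with the groups in the drawing, `COC(=O)C[N+:1](=[CH2:8])[O-:3].CCOC[C:2]#[CH:5]>>CCOC[C:2]1=[CH:5][CH2:8][N:1](CC(=O)OC)[O:3]1`. On the left, C8 is a bare methylene end, double-bonded to N1. That nitrogen also carries O3 and a methylene group that bears the ester group. On the right, C5 is the terminal alkyne carbon with its one hydrogen, and C2 carries the ethoxymethyl group. Two bonds form, C8-C5 and O3-C2, and a ring of five atoms closes. C8-N1 drops to a single bond, and C5-C2 is drawn as a double bond in the product.

The step drawn here, read from left to right, is a 1,3-dipolar cycloaddition of a nitrone to an alkyne.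

The forecaster reasoned that the bare carbon C8 would keep the nitrone easy to approach. It thought the ethoxymethyl group would neither strongly activate nor hinder the alkyne. The forecaster argued that the ester group should lower the orbital energies of the nitrone only slightly. For the overall energy, the forecaster reasoned that the step would trade two pi bonds for two new single bonds; it thought the weak nitrogen-oxygen single bond would temper the gain.

So how high is the climb? Here the level is ωB97M-V/def2-TZVP//B3LYP-D3(BJ)/def2-SVP in the gas phase, energies are told in electronic energy and a barrier is measured from the separated molecules, save where something else is named. The calculation finds a barrier that comes to 10.2 kcal/mol in electronic energy above the separated molecules at ωB97M-V/def2-TZVP//B3LYP-D3(BJ)/def2-SVP in the gas phase. On the height of this climb, the blind forecast of 15.0 kcal/mol for the barrier in electronic energy above the separated molecules at ωB97M-V/def2-TZVP//B3LYP-D3(BJ)/def2-SVP in the gas phase was 4.8 kcal/mol too high.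

Now go through the kinds of energy, one term at a time. With zero-point energy comes a barrier that comes to 11.6 kcal/mol in electronic energy with zero-point energy above the separated molecules at ωB97M-V/def2-TZVP//B3LYP-D3(BJ)/def2-SVP in the gas phase.

The enthalpy of activation is the difference in enthalpy between the saddle point and the separated molecules: electronic energy plus zero-point and thermal energy plus the pressure-volume term.

For enthalpy, the same saddle point stands at a barrier that comes to 11.0 kcal/mol in enthalpy above the separated molecules at ωB97M-V/def2-TZVP//B3LYP-D3(BJ)/def2-SVP in the gas phase. The barrier, counted from the separated molecules, moves by 0.8 kcal/mol when enthalpy takes the place of electronic energy at B3LYP-D3(BJ)/def2-SVP in the gas phase: the two values count as about the same. Free energy in the harmonic treatment then gives a barrier that comes to 25.0 kcal/mol in free energy (harmonic, 1 atm) above the separated molecules at ωB97M-V/def2-TZVP//B3LYP-D3(BJ)/def2-SVP in the gas phase. With the low modes treated after Grimme, we reach a barrier that comes to 25.7 kcal/mol in free energy (low modes after Grimme, 1 atm) above the separated molecules at ωB97M-V/def2-TZVP//B3LYP-D3(BJ)/def2-SVP in the gas phase. A change of standard state brings a barrier that comes to 23.1 kcal/mol in free energy (harmonic, 1 M) above the separated molecules at ωB97M-V/def2-TZVP//B3LYP-D3(BJ)/def2-SVP in the gas phase, and the Grimme treatment in that state brings a barrier that comes to 23.8 kcal/mol in free energy (low modes after Grimme, 1 M) above the separated molecules at ωB97M-V/def2-TZVP//B3LYP-D3(BJ)/def2-SVP in the gas phase.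

Next, hold the geometries fixed and change the method behind the energies. The barrier in electronic energy above the separated molecules in the gas phase, always with the saddle point and the minima on both sides as optimised at B3LYP-D3(BJ)/def2-SVP, comes to 3.0 kcal/mol at B3LYP-D3(BJ)/def2-SVP, 10.9 kcal/mol at M06-2X/def2-TZVP, 8.1 kcal/mol at PBE0-D3(BJ)/def2-TZVP, 12.2 kcal/mol at ωB97X-D/def2-TZVP and 10.2 kcal/mol at ωB97M-V/def2-TZVP. Each method can also be set against the one that made the geometries. Going from B3LYP-D3(BJ)/def2-SVP to PBE0-D3(BJ)/def2-TZVP//B3LYP-D3(BJ)/def2-SVP, in electronic energy in the gas phase, raises the barrier, counted from the separated molecules, by 5.1 kcal/mol. Going from B3LYP-D3(BJ)/def2-SVP to M06-2X/def2-TZVP//B3LYP-D3(BJ)/def2-SVP, in electronic energy in the gas phase, raises the barrier, counted from the separated molecules, by 7.9 kcal/mol. Going from B3LYP-D3(BJ)/def2-SVP to ωB97X-D/def2-TZVP//B3LYP-D3(BJ)/def2-SVP, in electronic energy in the gas phase, raises the barrier, counted from the separated molecules, by 9.2 kcal/mol.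

Last, look at where the step leads. The path ends with a reaction energy of -49.8 kcal/mol in electronic energy between the minima at the two ends of the path at ωB97M-V/def2-TZVP//B3LYP-D3(BJ)/def2-SVP in the gas phase. The geometry's own method gives a reaction energy of -46.6 kcal/mol in electronic energy between the minima at the two ends of the path at B3LYP-D3(BJ)/def2-SVP in the gas phase. The two sides as separate molecules show a reaction energy of -55.1 kcal/mol in electronic energy between the separate, relaxed molecules of the two sides at ωB97M-V/def2-TZVP//B3LYP-D3(BJ)/def2-SVP in the gas phase. The blind forecast of -44.0 kcal/mol for the reaction energy in electronic energy between the separate, relaxed molecules of the two sides at ωB97M-V/def2-TZVP//B3LYP-D3(BJ)/def2-SVP in the gas phase was 11.1 kcal/mol too high.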